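Two bonds change in this step, and you can read them off the reaction as drawn, `n1c([nH]c2cc(ccc21)-c1[nH]c2c(n1)cc(c(c2)Br)Br)-c1ccc2n[c:4]([nH]c2c1)[Cl:3].[NH:9]1CCCC1>>[Cl-:3].c12c(n[c:4]([nH]1)[NH+:9]1CCCC1)ccc(c2)-c1nc2c(cc(cc2)-c2nc3c(cc(Br)c(Br)c3)[nH]2)[nH]1`: C4-N9 forms and Cl3-C4 breaks. As drawn, the step is an attack of a neutral amine at a heteroaryl carbon that carries chlorine. Look at the atoms involved. C4 sits between two ring nitrogens and carries Cl3. N9 is the ring nitrogen of the pyrrolidine, and it bears one hydrogen. In the product N9 bears that hydrogen and a formal positive charge, and Cl3 stands as chloride.

Now, how high does the barrier lie? That sounds like one question, yet it hides two others. Which kind of energy do you mean? And from what do you count? Take them in turn, with the convention fixed: barriers count from the isolated molecules, as gas-phase electronic energy, if nothing else is said. A neural network potential named OrbMol v2 produced the structures and energies.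

On that footing the step has a barrier of 14.3 kcal/mol above the separate molecules, in electronic energy. The path was followed from one initial conformer.

What happens when you leave bare electronic energy? The next kind we have is free energy, and it brings in the treatment of low modes. After Grimme, each vibration's entropy lies between that of a harmonic oscillator and that of a free rotor, the softer the vibration the closer to the rotor, while zero-point energy and enthalpy stay harmonic. On the scale of free energy (298 K and 1 atm, Grimme's treatment of low modes), the barrier from the separate molecules is 15.1 kcal/mol higher than in electronic energy. The step then shows a barrier of 29.4 kcal/mol above the isolated molecules, in free energy.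

Now the zero. Where do you begin the count? Two partners offer you two choices: the molecules kept apart, or the pair that they form. Counting from the complex of both partners instead of the separate molecules puts 7.0 kcal/mol on the electronic barrier. The step then has a barrier of 21.3 kcal/mol above the two partners' complex, in electronic energy. Switch the kind of energy once more and you find a barrier of 23.0 kcal/mol above the complex of both partners, in free energy.

And where does the step lead? It comes with a reaction energy that comes to -20.0 kcal/mol from the first minimum to the last, where the products stay together as an ion pair (counted from the reactants' complex, not from the separate molecules), in electronic energy. The potential imitates ωB97M-V/def2-TZVPD. The energy of the saddle point was lowered by three tenths of a kcal/mol, a correction fitted to DFT on like steps.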